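Every atom and every connection survive this step untouched, and one drawing serves for the start and the end alike. Here it is: `[cH:4]1[c:1]([c:3](cc(c1)Cl)[Cl:5])-[n:8]1[c:2](-[c:10]2[cH:9]cc(Cl)cc2)[c:7](C)c(CN2CCNCC2)[n:11]1`

Both energies and geometries stem from OrbMol v2, a neural network potential.

Reading the drawing, I start at the pyrazole ring in the middle. N8 carries a phenyl ring with two chlorines, attached through C1. C2 carries a second phenyl ring with one chlorine, attached through C10. C7 holds a methyl group, and the carbon between C7 and N11 holds a methylene that leads out to a piperazine ring. That piperazine arm sits on the far side of the pyrazole, out of the way of what follows.

The step is the passage of two joined aromatic rings through a common plane.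

The bond to watch is N8-C1, with the pyrazole on one end and the dichlorinated phenyl on the other. Next to the axis, C3 bears a chlorine, C4 bears a hydrogen, C2 bears an aryl ring and N11 is bare. In the flat form C2 lines up with C4, and N11 with C3. That gives me two edges to keep an eye on.

Questions for myself. How far from the flat form do the rings sit at the two ends? Does the axis stretch at the top, and does the angle at C1 give way? Which contact gets tightest on each edge? Does the aryl ring on C2 stay put? What does the whole passage cost, and do the two ends differ in energy?

First, the turning itself. The twist about N8-C1 moves from about 75° through 1° at the top of the barrier to about 70°. The torsion angle C2-N8-C1-C3 measures 179° at the top of the barrier. Now the axis and the angle beside it. N8-C1 is 1.42 Å in the starting form, 1.43 Å at the top of the barrier and 1.42 Å in the final form. At the top of the barrier the angle N8-C1-C4 comes to 119°; it is 120° in the starting form and 120° in the final form. Next, the two edges. At the top of the barrier, where C2 meets C4, C10···H4 is down to 2.20 Å. On the edge where N11 faces C3, the closest contact at the top of the barrier is N11···Cl5 at 2.82 Å. And the neighbouring ring joins in: a turn about C2-C10 comes with the motion.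

The potential aims to copy ωB97M-V with def2-TZVPD.

On to the energies.

The zero is the first minimum, with gas-phase electronic energy.

The passage runs over a saddle point 11.2 kcal/mol above the start.

The barrier rests on one starting conformer.

The end lies at 0.1 kcal/mol against the start, which counts as level.

Only this passage was computed, not the one that brings C2 past C3.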